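`FC(F)[C@H:4]1[CH:8]=[CH:2][O:6]1`

Which bonds have to be made and broken between O6, C2, C8 and C4 in `FC(F)[C@H:4]1[CH:8]=[CH:2][O:6]1>>FC(F)/[CH:4]=[CH:8]/[CH:2]=[O:6]`? As drawn, from left to right, this step is a four-electron ring opening of a 2H-oxete. Look at what you have on the left: a four-membered ring of O6, C2, C8 and C4, with a double bond between C2 and C8. C4 is a stereocentre, carrying one hydrogen and the difluoromethyl group besides its bonds to O6 and C8. Which bond breaks? O6-C4 breaks, and the ring opens. What do you find on the right? An open chain, an aldehyde with C2 as its carbonyl carbon. O6-C2 rises to a double bond. C8-C4 rises to a double bond, drawn trans, with the difluoromethyl group on C4 and the aldehyde group on C8. C2-C8 drops to a single bond. The level is B3LYP-D3(BJ)/def2-SVP throughout, and the kind of energy is electronic; each barrier stands above the reactant at its lowest located minimum; every structure stays as optimised in the gas phase; a solvent model changes the energy alone. This step has a barrier of 27.5 kcal/mol in a conductor-like polarizable continuum model of acetonitrile and one of 27.7 kcal/mol in the SMD (solvation model based on density) continuum model of acetonitrile, and the shift is +0.2 kcal/mol. In the class as counted, 318 steps, the median of the shifts is +0.3 kcal/mol, and +0.1 kcal/mol to +0.5 kcal/mol is the span of eight in ten; this step is one of the counted; it lies within that span. With a further step of the class in view, the class's rule gives that step's barrier in the SMD model of acetonitrile as the one in the conductor-like model of acetonitrile plus 0.3 kcal/mol, plus or minus 0.2 kcal/mol, the span's greatest distance from the median; the margin speaks of the shift alone and leaves open whether either model is right; the margin of this class is larger than half of its median shift (0.2 kcal/mol against 0.3 kcal/mol): in eight of ten counted steps the barrier shifts the same way, by +0.1 kcal/mol at one end and +0.5 kcal/mol at the other. For the step at hand, 27.5 kcal/mol plus 0.3 kcal/mol gives 27.8 kcal/mol; the barrier computed in the SMD model of acetonitrile is 27.7 kcal/mol, a distance of 0.1 kcal/mol, inside the margin; the barrier in the conductor-like model of acetonitrile, left as it is, lies 0.2 kcal/mol from the value computed in the SMD model of acetonitrile.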